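In `c1cc[c:6]([O:7]/[CH:5]=[N:2]/c2ccoc2)cc1>>c1cc[c:6]([N:2](c2ccoc2)[CH:5]=[O:7])cc1`, C6-N2 forms and C6-O7 breaks. As drawn, from left to right, this step is a Chapman rearrangement.

Start with the left-hand compound, `[CH:5](=[N:2]\c1ccoc1)/[O:7][c:6]1ccccc1`. Its central carbon, C5, carries one hydrogen and two heteroatoms: O7 through a single bond and N2 through a double bond. O7 links C5 to C6. C6 is a carbon of a benzene ring that carries no other group, so the ring is a plain phenyl group, attached through C6 alone. N2 carries no hydrogen. Its other partner is a furan. The furan is a five-membered ring with one oxygen of its own, and it is joined to the nitrogen at a ring carbon separated from that ring oxygen by one other carbon. That ring oxygen is a different atom from O7, and none of the bonds named here touches it.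

Now the right-hand compound, `[O:7]=[CH:5][N:2]([c:6]1ccccc1)c1ccoc1`, which is a formamide. N2 carries three groups here: the phenyl ring through C6, the furan ring through its unchanged ring carbon, and C5. C5 still carries its hydrogen. O7 has C5 as its one remaining partner.

Reading the two drawings side by side, a chemist sees a phenyl group move from oxygen to nitrogen within one molecule. C6 is the carbon that changes partners, giving up O7 and taking on N2. The rest of the bookkeeping falls on the link between the two heteroatoms: O7-C5 rises to a double bond, and C5-N2 drops to a single bond. A carbon-nitrogen double bond is thus exchanged for a carbon-oxygen double bond. Nothing enters from outside and nothing leaves, and neither drawing carries a formal charge.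

The groups on and next to the reacting atoms are easy to list. C5 bears a hydrogen, C6 has two unsubstituted ring carbons beside it, and N2 bears the furan ring.

Counted from the minimum at the reactant end of the path, the energies are electronic, at B3LYP-D3(BJ)/def2-SVP in the gas phase; how far a bond has come is measured by the share made of its change in Wiberg bond order from end to end of the path. The step has a barrier of 45.4 kcal/mol and a reaction energy of -16.5 kcal/mol. The saddle point in numbers: C6-N2 1.91 Å (bond order 0.47) and C6-O7 1.81 Å (bond order 0.50). The 144 steps of its class, computed alike, have a median of 46% for how far the two forming and breaking bonds have come at the saddle point, and eight of ten lie between 45% and 47%; here it is 48% on the mean: this step lies at the upper edge of that span, within a point of its end. These steps split at their median reaction energy, -18.8 kcal/mol: the more downhill half has its saddle points at a median of 46%, the other half at 46%: within a point of each other: in this class the two halves do not part; this step is of the less downhill half. Its class beside two others computed alike, in the order of their median reaction energies; each gives that median and the median of how far the bonds have come at the saddle points: 238 steps of the kind a hydride shift from boron to carbon in the Lewis adduct of a borane and a carbonyl compound: -37.7 kcal/mol, 9%; this step's own class, 144 steps: -18.8 kcal/mol, 46%; 35 steps of the kind a 1,5-shift of an acyl group from oxygen to nitrogen: -6.4 kcal/mol, 37%. Eight of ten or more of the steps of this step's class keep within one point of its median; allow for as much on a next step of the class.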